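`[H]/N=[C:8](/C(N)=O)[NH:11][C:5](O)=[O:1]>>[H]/N=[C:8](/C(N)=O)[O:1]/[C:5](O)=[N:11]/[H]` is the first reaction and `C#Cc1c[cH:9][cH:3][o:2]1>>C#CC1=C[CH2:9][C-:3]=[O+:2]1` is the second reaction. They share no molecule.

The first reaction starts from a single open-chain molecule, `[H]/N=[C:8](/C(N)=O)[NH:11][C:5](O)=[O:1]`. Its central carbon, C8, carries three things: an imine nitrogen with one hydrogen, a primary carboxamide group, and the nitrogen N11. N11 bears one hydrogen and is joined on its other side to C5, the carbon of a carbamic acid group. C5 in turn bears a hydroxyl group and the carbonyl oxygen O1. The atoms C8, N11, C5 and O1 stand in a row, with C8 and O1 at the two ends. In the product, `[H]/N=[C:8](/C(N)=O)[O:1]/[C:5](O)=[N:11]/[H]`, C8 is bound to O1 and not to N11. The bond C8-O1 forms. The bond N11-C8 breaks. N11-C5 rises to a double bond, and C5-O1 drops to a single bond. The carbon C8, with everything attached to it, has moved from the nitrogen end to the oxygen end of the carbamic acid unit, and N11 keeps its hydrogen throughout. What is there at the end that was not there at the start is an oxygen bridge between C8 and C5, and a second imine nitrogen, N11. The carbonyl group at C5 and the nitrogen bridge are gone. The imine on C8, the carboxamide group and the hydroxyl group on C5 are drawn alike on both sides. At the transition state the reacting atoms form a ring of four atoms. How high does this shift stand, kind of energy by kind of energy?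

Each barrier is counted from the minimum at the reactant end of the path; all stand at ωB97M-V/def2-TZVP on geometries from B3LYP-D3(BJ)/def2-SVP in the gas phase. The frequencies at B3LYP-D3(BJ)/def2-SVP give the zero-point and thermal terms; the temperature is 298.15 K. The barrier of the first reaction, kind by kind, in kcal/mol: 63.5 (electronic energy), 60.9 (with zero-point energy), 60.8 (enthalpy), 61.1 (free energy, harmonic, 1 atm), 61.2 (free energy, low modes after Grimme, 1 M).

The second reaction starts from `C#Cc1c[cH:9][cH:3][o:2]1`, a furan: a ring of five atoms, one of them the oxygen O2, with an ethynyl group on one of the two ring carbons next to O2. The other carbon next to O2 is C3, which bears the hydrogen H3. Its other ring neighbour is C9, with a hydrogen of its own. In the product, `C#CC1=C[CH2:9][C-:3]=[O+:2]1`, the former H3 is bound to C9. The bond C9-H3 forms. The bond C3-H3 breaks. C9-C3 drops to a single bond, and C3-O2 rises to a double bond. At the end C9 is a methylene carbon, C3 has no hydrogen and is drawn with a formal negative charge, and O2 is drawn with a formal positive charge. The ring of five atoms and the ethynyl group persist, and no atom leaves the molecule. At the transition state three of the four named atoms, C9, C3 and H3, form a ring, and O2 stands outside it. How high does this hydrogen shift stand, kind of energy by kind of energy?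

The second reaction's barrier in kcal/mol: electronic energy 68.4; with zero-point energy 64.8; enthalpy 64.8; free energy (harmonic, 1 atm) 64.8; free energy (low modes after Grimme, 1 M) 64.8.

Set side by side, in the second reaction a hydrogen is among the atoms whose bonds form or break, in the first reaction none is; both start from one molecule and end as one. The drawings show other differences. One molecule is an open chain with three nitrogen atoms and three oxygen atoms; the other is a ring with one oxygen, no nitrogen, and a carbon-carbon triple bond outside the ring. In one case a carbon with its substituents migrates between a nitrogen and an oxygen that share a common neighbour; in the other a hydrogen migrates between two carbons bonded to each other. One product is drawn without formal charges, the other with two. The two are alike in the bookkeeping of the drawings: in each, one bond forms, one bond breaks, and two other bonds change their order in opposite senses.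

What does the zero-point energy do to each barrier? In the calculation, adding zero-point energy moves the second reaction's barrier by -3.6 kcal/mol and the first reaction's by -2.6 kcal/mol: the second reaction's step is the lower by 1.0 kcal/mol. And the step beyond the enthalpy? Here going from enthalpy to free energy (harmonic, 1 atm) moves the first reaction's barrier by +0.3 kcal/mol and the second's by 0.0 kcal/mol: about the same step in both. How do the two zero-point steps stand among other computed reactions of their kinds? For the chain molecule, the first reaction's zero-point step, -2.6 kcal/mol, lies between the first and the last tenth of the 4,051 computed reactions from one molecule with no hydrogen among the atoms whose bonds form or break: median -1.8 kcal/mol, first and last tenth -3.3 kcal/mol and -0.8 kcal/mol. For the furan, the second reaction's zero-point step, -3.6 kcal/mol, lies between the first and the last tenth of the 2,900 computed reactions from one molecule with a hydrogen among the atoms whose bonds form or break: median -3.7 kcal/mol, first and last tenth -5.5 kcal/mol and -2.6 kcal/mol. The final kind of energy also brings a change of standard state.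

From 1 atm to 1 M neither free-energy barrier moves: in each reaction one species becomes one saddle point.

How does the gap between the two barriers stand at the start and at the end of the sequence? The computed values say that in electronic energy the second reaction's barrier is the higher by 4.9 kcal/mol, in free energy (low modes after Grimme, 1 M) by 3.6 kcal/mol: the gap has shrunk by 1.3 kcal/mol. As for the direction of the zero-point difference, the zero-point step is the lower where a hydrogen is among the atoms whose bonds form or break, as in 81 of 100 pairs of this kind.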